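`FC(F)(F)/[CH:7]=[CH:8]/[CH:1]=[CH2:5].N#C/[CH:9]=[CH:3]/Cl>>N#C[C@H:9]1[C@@H:7](C(F)(F)F)[CH:8]=[CH:1][CH2:5][C@@H:3]1Cl`

`C/[CH:7]=[CH:8]/[CH:1]=[CH2:5].N#C/[CH:9]=[CH:3]/Cl>>C[C@H:7]1[CH:8]=[CH:1][CH2:5][C@H:3](Cl)[C@H:9]1C#N`

As drawn, from left to right, either reaction is a Diels-Alder reaction.

The single change between the two structures lies on C7: the trifluoromethyl member carries a trifluoromethyl group there, the methyl member a methyl group. In each member the diene is an open chain of four carbons, C7, C8, C1 and C5, ending in a methylene group at C5. The partner is the same molecule in both, an alkene whose carbon C9 bears a cyano group and whose carbon C3 bears a chlorine atom, these two groups lying trans across the double bond. In both reactions two new bonds form, C5-C3 and C7-C9, and no bond breaks outright. Each of C5-C1, C8-C7 and C3-C9 drops to a single bond, while C1-C8 rises to a double bond. The changed group sits directly on C7, a reacting atom that gains a bond. Each product is a cyclohexene ring of six carbons, C9, C7, C8, C1, C5 and C3, with its double bond at C1-C8. The ring carries the cyano group on C9, the chlorine atom on C3 and the changed group on C7.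

Which barrier is the lower is said only for gaps over 1.0 kcal/mol; all barriers here are electronic energies in the gas phase; one set of geometries, from B3LYP-D3(BJ)/def2-SVP, serves both levels; both members' barriers are counted from the separated molecules. At M06-2X/def2-TZVP one finds a barrier of 20.8 kcal/mol for the trifluoromethyl member and of 18.4 kcal/mol for the methyl member; between the two lies a gap of 2.4 kcal/mol, the methyl member being the lower. At ωB97M-V/def2-TZVP, the trifluoromethyl member has a barrier of 21.3 kcal/mol and the methyl member one of 19.2 kcal/mol, a gap of 2.1 kcal/mol with the methyl member as the lower. Between M06-2X/def2-TZVP and ωB97M-V/def2-TZVP the two barriers move by +0.5 kcal/mol (the trifluoromethyl member) and +0.8 kcal/mol (the methyl member); taken as the methyl member's barrier less the trifluoromethyl member's, the gap is -2.4 kcal/mol at M06-2X/def2-TZVP and -2.1 kcal/mol at ωB97M-V/def2-TZVP, a move of 0.3 kcal/mol. Among 3,577 counted pairs that 3,821 reactions of the class form, the median size of a barrier's move is 0.8 kcal/mol, that of a gap's move 0.2 kcal/mol; 0.3 kcal/mol or less is the move of eight gaps in ten; among the 1,957 pairs with a called gap at M06-2X/def2-TZVP the order is the same at ωB97M-V/def2-TZVP for 1,832, the other way round for none and too close to call for 125; the count takes in this pair too. If a further pair of this class is in question, the gap at ωB97M-V/def2-TZVP is usually found within 0.3 kcal/mol of the gap at M06-2X/def2-TZVP; a single barrier is another matter: its median move, 0.8 kcal/mol, is at least twice the gap's, 0.2 kcal/mol; what is counted is what the change of level does to a pair's gap, not the error of either level. Worked on this pair: a move of 0.3 kcal/mol, within the allowance of 0.3 kcal/mol; the order of the two holds, with the methyl member the lower at M06-2X/def2-TZVP as at ωB97M-V/def2-TZVP.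

How often such an estimate holds was counted on some computed cases of the class; for further cases it may hold less often.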